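The diene `C=CC=C` has hydrogens alone on its four carbons. The second molecule is the aldehyde `CC(=O)OC[CH:4]=[O:2]`. Its carbonyl carbon C4 bears one hydrogen and an acetoxymethyl group, and its oxygen O2 bears nothing further. The ester oxygen of that group is joined to a methylene carbon, and that methylene is joined to C4. The reacting atoms hold no other substituent.

What does the reaction do to these atoms? The reaction as drawn is `[CH2:9]=[CH:5][CH:6]=[CH2:3].CC(=O)OC[CH:4]=[O:2]>>CC(=O)OC[C@H:4]1[CH2:9][CH:5]=[CH:6][CH2:3][O:2]1`. Two bonds form: C9-C4 and C3-O2. C4-O2 drops to a single bond, C9-C5 and C6-C3 drop to single bonds, and C5-C6 rises to a double bond. The product holds a six-membered ring of O2, C4, C9, C5, C6 and C3, with one carbon-carbon double bond in it.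

Where, then, is the fork? Both paths make these same bonds, and at either transition state the reacting atoms form a ring of six atoms. The paths go by two names, exo and endo. As drawn, they end at the two products `CC(=O)OC[C@H:4]1[CH2:9][CH:5]=[CH:6][CH2:3][O:2]1` (exo) and `CC(=O)OC[C@@H:4]1[CH2:9][CH:5]=[CH:6][CH2:3][O:2]1` (endo), but these are mirror images, and each path gives both.

Which path should have the lower barrier? The forecaster reasoned that the acetoxymethyl group offers no pi system in conjugation with the reacting carbonyl. The forecaster argued that orbital overlap between that group and the diene would then offer the endo path nothing. On the endo path the forecaster expected the ester to have to fold away. On the exo path the ester should be able to take a relaxed, extended form. The ester oxygen might pick up a small gain near the diene hydrogens on the endo path. The forecaster judged that the relief on the exo path would outweigh this gain. The forecaster expected that the exo transition state would lie below the endo one, and it also guessed the size of that gap.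

Unless the sentence names something else, read every energy as electronic energy at ωB97M-V/def2-TZVP on geometries from B3LYP-D3(BJ)/def2-SVP in the gas phase and every barrier as measured from the separated molecules. The blind forecast that the exo path would have the lower barrier does not hold: the barrier in electronic energy above the separated molecules at ωB97M-V/def2-TZVP//B3LYP-D3(BJ)/def2-SVP in the gas phase on the endo path, 23.5 kcal/mol, is lower than that on the exo path, 25.9 kcal/mol. On the size of the gap, the blind forecast of 1.2 kcal/mol for the gap by which the exo path would lie below the other, both barriers taken in electronic energy above the separated molecules at ωB97M-V/def2-TZVP//B3LYP-D3(BJ)/def2-SVP in the gas phase, came out 3.6 kcal/mol too large.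

With both barriers in place, the endo path is favoured over the exo path, of the paths computed, and the barrier in electronic energy above the separated molecules at ωB97M-V/def2-TZVP//B3LYP-D3(BJ)/def2-SVP in the gas phase of the exo path lies 2.4 kcal/mol above that of the endo path.

What of the two products? The reaction energy in electronic energy between the separate, relaxed molecules of the two sides at ωB97M-V/def2-TZVP//B3LYP-D3(BJ)/def2-SVP in the gas phase on the endo path, -27.8 kcal/mol, and that on the exo path, -27.8 kcal/mol, are about the same.

How do the two saddle points compare in shape? The endo structure shows lengths of 2.04 Å for C9-C4 and 2.06 Å for C3-O2 at the endo transition state. The exo structure shows lengths of 2.09 Å for C9-C4 and 2.04 Å for C3-O2 at the exo transition state. For the progress of the bonds, bond orders are Wiberg bond orders in the IAO basis, at B3LYP-D3(BJ)/def2-SVP. The two paths are about the same in the C3-O2 distance, the share of its change in bond order that C9-C4 has made and the share of its change in bond order that C3-O2 has made, all at the transition state. The remaining distance is C9-C4: C9-C4 at the exo transition state, 2.09 Å, is longer than that bond at the endo transition state, 2.04 Å.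

Where on the path do these structures stand? The transition state is central in both paths.

The same pair of transition states has a second reading: the barrier in electronic energy above the separated molecules at B3LYP-D3(BJ)/def2-SVP in the gas phase on the exo path, 19.9 kcal/mol, is higher than that on the endo path, 17.4 kcal/mol.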